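I start with what is drawn. The diene is `[CH2:8]=[CH:1]/[CH:6]=[CH:3]/F`. Its chain runs C3, C6, C1, C8. A fluorine sits on C3, and C8 is a bare methylene end. The other partner is an aldehyde, and in the 3-cyanophenyl member it is `N#Cc1cccc([CH:5]=[O:7])c1`. Its carbonyl carbon is C5 and its oxygen is O7. C5 carries the group that varies.

Now the whole step, as drawn for that member: `F/[CH:3]=[CH:6]/[CH:1]=[CH2:8].N#Cc1cccc([CH:5]=[O:7])c1>>N#Cc1cccc([C@H:5]2[CH2:8][CH:1]=[CH:6][C@H:3](F)[O:7]2)c1`. Two bonds form, C8-C5 and C3-O7. C5-O7 drops to a single bond. C8-C1 and C6-C3 drop to single bonds too. C1-C6 rises to a double bond. The reacting atoms form a ring of six atoms at the transition state. The fluorine-bearing carbon takes the oxygen, and the methylene end takes the aldehyde carbon. I keep that fixed for all five members.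

Next, what changes. Only the group on C5 changes, so the variation sits directly on a reacting atom. In the 3-cyanophenyl member, a ring carbon is bonded to C5, and the cyano group stands meta to that carbon. The 1,3-dioxolan-2-yl member is `[O:7]=[CH:5]C1OCCO1`, and the dimethoxymethyl member is `COC([CH:5]=[O:7])OC`. In both, the carbon next to C5 bears two oxygens. One ties them into a five-membered ring, and the other leaves them as two methoxy groups. The acetoxymethyl member is `CC(=O)OC[CH:5]=[O:7]`. Here the carbon next to C5 is a methylene with one oxygen, and that oxygen belongs to the ester group. The oxazol-2-yl member is `[O:7]=[CH:5]c1ncco1`. Here C5 is bonded to a ring carbon that sits between a nitrogen and an oxygen. So I have three kinds: an aromatic ring carbon on C5 in two members, a carbon with two oxygens in two members, a carbon with one oxygen in one.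

What would one expect from these drawings alone? The forecaster reasoned that the barrier would depend mainly on how electron-poor C5 was and on how much conjugation would have to be given up. The forecaster judged that the oxazol-2-yl member would have the lowest barrier, since the ring carbon on C5 would be strongly electron-poor. The forecaster thought that the two oxygens of the dimethoxymethyl and 1,3-dioxolan-2-yl groups would withdraw with no conjugation to lose. The forecaster expected that the dimethoxymethyl member would come slightly lower than the 1,3-dioxolan-2-yl member, since the open group could orient its oxygens freely. The forecaster reasoned that the 3-cyanophenyl member would come above those two, since its meta cyano group should act mainly inductively and some aryl conjugation would be lost. The forecaster judged that the acetoxymethyl member would have the highest barrier, since one oxygen near C5 should offer the least activation.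

Time for energies. Here the level is ωB97M-V/def2-TZVP//B3LYP-D3(BJ)/def2-SVP in the gas phase, energies are told in electronic energy and a barrier is measured from the separated molecules, save where something else is named. The members are compared by their exo transition states, and the endo ones are left out. The blind forecast that the barriers would rise in the order the oxazol-2-yl member, the dimethoxymethyl member, the 1,3-dioxolan-2-yl member, the 3-cyanophenyl member and the acetoxymethyl member does not hold: in rising order of the barrier in electronic energy above the separated molecules at ωB97M-V/def2-TZVP//B3LYP-D3(BJ)/def2-SVP in the gas phase: the 1,3-dioxolan-2-yl member, 16.1 kcal/mol; the dimethoxymethyl member, 17.8 kcal/mol; the oxazol-2-yl member, 20.5 kcal/mol, and the acetoxymethyl member, 21.0 kcal/mol, about the same; the 3-cyanophenyl member, 22.6 kcal/mol. Across the five I get a range of 6.5 kcal/mol between the lowest and the highest value of the barrier in electronic energy above the separated molecules at ωB97M-V/def2-TZVP//B3LYP-D3(BJ)/def2-SVP in the gas phase in the series.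

One quantity at a time now. I take the reaction energy. In rising order of the reaction energy in electronic energy between the separate, relaxed molecules of the two sides at ωB97M-V/def2-TZVP//B3LYP-D3(BJ)/def2-SVP in the gas phase: the 1,3-dioxolan-2-yl member, -41.2 kcal/mol, and the dimethoxymethyl member, -40.4 kcal/mol, about the same; the acetoxymethyl member, -37.4 kcal/mol, and the oxazol-2-yl member, -37.1 kcal/mol, about the same; the 3-cyanophenyl member, -34.2 kcal/mol. Does the reaction energy go along with the barrier here?

Among the five members, in every pair that differs in both, the lower barrier in electronic energy above the separated molecules at ωB97M-V/def2-TZVP//B3LYP-D3(BJ)/def2-SVP in the gas phase goes with the lower reaction energy between the separate, relaxed molecules of the two sides; in one further pair the barrier differs though the reaction energy does not.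

I turn to the new carbon-oxygen bond. One convention comes in here: the charges are IAO charges and the bond orders are of Wiberg's kind, in the IAO basis, at B3LYP-D3(BJ)/def2-SVP. How long is C3-O7 at the transition state? In rising order of the length of C3-O7 at the transition state: the oxazol-2-yl member, 1.96 Å, and the 3-cyanophenyl member, 1.97 Å, about the same; the 1,3-dioxolan-2-yl member, 2.06 Å, and the acetoxymethyl member, 2.06 Å, and the dimethoxymethyl member, 2.07 Å, about the same. Does that distance go along with the barrier?

Among the five members, in every pair that differs in both, the lower barrier in electronic energy above the separated molecules at ωB97M-V/def2-TZVP//B3LYP-D3(BJ)/def2-SVP in the gas phase goes with the longer C3-O7 distance at the transition state; in four further pairs the barrier differs though that distance does not.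

Next comes the share of its change that the same bond has made. In rising order of the share of its change in bond order that C3-O7 has made at the transition state: the 1,3-dioxolan-2-yl member, 29%, and the acetoxymethyl member, 29%, and the dimethoxymethyl member, 29%, about the same; the 3-cyanophenyl member, 35%, and the oxazol-2-yl member, 35%, about the same.

The carbon-carbon bond gets its own count. C8-C5 has made 44% of its change in bond order at the transition state of the 3-cyanophenyl member, and C8-C5 has made 43% of its change in bond order at the transition state of the 1,3-dioxolan-2-yl member. C8-C5 has made 45% of its change in bond order at the transition state of the dimethoxymethyl member, and C8-C5 has made 48% of its change in bond order at the transition state of the acetoxymethyl member. C8-C5 has made 41% of its change in bond order at the transition state of the oxazol-2-yl member. Two members get a statement of their own. C8-C5 is further along than C3-O7 at the transition state of the acetoxymethyl member. C8-C5 is further along than C3-O7 at the transition state of the dimethoxymethyl member.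

I check the oxygen as well. The calculation assigns a charge of -0.45 e on O7 at the transition state of the 3-cyanophenyl member and a charge of -0.46 e on O7 at the transition state of the 1,3-dioxolan-2-yl member. Next stand a charge of -0.47 e on O7 at the transition state of the dimethoxymethyl member and a charge of -0.46 e on O7 at the transition state of the acetoxymethyl member. Then comes a charge of -0.43 e on O7 at the transition state of the oxazol-2-yl member. As to where the saddle point sits on the path, the transition state is early in all five members.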